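Which bonds have to be made and which broken in `C[C:5]#[N+:6][O-:4].C[C:3](C)=[CH2:9]>>C[C:5]1=[N:6][O:4][C:3](C)(C)[CH2:9]1`? Two bonds have to be made, C5-C9 and O4-C3, and no bond in the drawn structures is broken outright. C5-N6 drops from a triple to a double bond, and C9-C3 drops to a single bond. N6-O4 is drawn as a single bond on both sides.

Which end of the alkene goes to which end of the nitrile oxide? As drawn, C5 takes the methylene end, C9, and O4 takes C3, the carbon that carries two methyl groups. The methyl group on C5 stays in place, and so do both methyl groups on C3.

What becomes of the formal charges? The nitrile oxide carries a positive charge on N6 and a negative charge on O4. The product carries none: N6 is a neutral ring nitrogen doubly bonded to C5, and O4 stands between N6 and C3, with a single bond to each.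

What does the product look like? In the drawn product, C5, N6, O4, C3 and C9 make up a ring of five atoms. The one double bond of that ring is C5-N6, and C9 is a ring methylene between C5 and C3.

What lies between the two sides? One step leads from the two reactants to the ring, and both new bonds belong to that same step. At the saddle point, the reacting atoms form a ring of five atoms.

How high is the climb to that saddle point?

Energies are electronic, at B3LYP-D3(BJ)/def2-SVP; the barrier is counted from the complex of the two partners; each number in a solvent rests on single points at the gas-phase geometries and is set against the gas phase; 0.5 kcal/mol or less counts as about the same. The calculation finds a barrier of 16.2 kcal/mol in the gas phase.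

With the conductor-like model, acetonitrile raises the barrier by 0.3 kcal/mol; toluene raises it by 0.2 kcal/mol: both count as about the same as in the gas phase. With SMD, acetonitrile raises the barrier by 0.3 kcal/mol; toluene raises it by 0.4 kcal/mol: both count as about the same as in the gas phase. The conductor-like model and SMD lie within 0.5 kcal/mol of each other in the barrier, for each solvent.

By charge is meant the IAO charge. The labelled atoms are the ring-forming atoms as drawn, the nitrile oxide's C5, N6 and O4 and the alkene's C3 and C9: C5-C9 and O4-C3 form, C5-N6 drops to a double bond, C9-C3 drops to a single bond, and N6-O4 is drawn single on both sides. The labelled atoms bear about as much charge, whatever its sign, at the transition state as at the reactant end of the path. In every 100 steps computed alike whose labelled atoms bear about as much charge, signs aside, at the transition state, acetonitrile in the conductor-like model lowers the barrier in 51, raises it in 16 and leaves it about the same in 33: this step belongs to the 33 with about the same barrier; in SMD acetonitrile leaves this step's barrier about the same.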